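`F/[CH:3]=[CH:7]/COC/[CH:4]=[CH:6]/[CH:8]=[CH2:2]`

Two carbon-carbon bonds have to be made here: C2-C3 forms and C4-C7 forms. Nothing is broken outright. Three double bonds give way instead: C2-C8 drops to a single bond, C6-C4 drops to a single bond, and C3-C7 drops to a single bond. Between them, C8-C6 rises to a double bond.

The starting material is `F/[CH:3]=[CH:7]/COC/[CH:4]=[CH:6]/[CH:8]=[CH2:2]`. It is one chain. At one end stands a butadiene unit made of C4, C6, C8 and C2. At the other end stands a fluoroalkene made of C3 and C7, with the fluorine on C3. A methylene, an oxygen and a second methylene link C4 to C7. The product is `F[C@@H:3]1[CH2:2][CH:8]=[CH:6][C@@H:4]2COC[C@H:7]21`. It holds a six-membered carbon ring that keeps one double bond, and a five-membered ring with the oxygen in it. The two rings share the new link between the carbons that carried the tether. The fluorine ends up on a ring carbon next to the methylene that used to be the open end of the butadiene unit. The transition state has the trans shape.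

Three things are open for a chemist who wants to know how this ring closure runs. How high is the climb? Where on the path does the top lie? And do the two new bonds, one held by the tether and one at the open ends, close as a pair or one by one?

Two conventions are needed for what comes next. On energies, barriers are counted from the minimum at the reactant end of the path; unless something else is named they are given in electronic energy, in the gas phase, at B3LYP-D3(BJ)/def2-SVP. On bonding, by bond order is meant the Wiberg bond order in the IAO basis.

Start at the reactant end and look at the two gaps that have to close, the one between the tethered carbons and the one between the fluorine-bearing carbon and the terminal methylene. The calculation finds that 1% into the stretch of the path in which the bonds change, the electronic energy at B3LYP-D3(BJ)/def2-SVP in the gas phase stands at 13.5 kcal/mol above the minimum at the reactant end of the path; C2-C3 is 2.79 Å long (bond order 0.05), C4-C7 is 2.59 Å long (0.05).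

Where is the top of the hill? On this scale the transition state lies at 44% of the stretch of the path in which the bonds change. The climb itself comes out as a barrier of 23.6 kcal/mol in electronic energy above the minimum at the reactant end of the path at B3LYP-D3(BJ)/def2-SVP in the gas phase. A single-point energy on the same geometries yields a barrier of 28.4 kcal/mol in electronic energy above the minimum at the reactant end of the path at ωB97M-V/def2-TZVP//B3LYP-D3(BJ)/def2-SVP in the gas phase.

Beyond the top, the same two distances are the thing to watch, along with the bond orders that go with them. In the computed path, 73% into the stretch of the path in which the bonds change, the electronic energy at B3LYP-D3(BJ)/def2-SVP in the gas phase stands at 7.0 kcal/mol above the minimum at the reactant end of the path; C2-C3 is 1.97 Å long (bond order 0.76), C4-C7 is 1.91 Å long (0.74).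

That leaves the question of sequence for the two new bonds. Followed over the whole stretch, along the path C4-C7 and C2-C3 change together.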